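In `c1ccc([CH:3]=[N+:2]=[N-:1])cc1.NC(=O)[CH:9]=[CH2:4]>>NC(=O)[C@H:9]1[C@H:3](c2ccccc2)[N:2]=[N:1][CH2:4]1` a phenyl ring sits on C3 and a primary amide group on C9, while C4 carries two hydrogens and N1 carries no hydrogen at all. As drawn, from left to right, this step is a 1,3-dipolar cycloaddition of a diazo compound to an alkene.

What is each molecule? On the left stands phenyldiazomethane, `[N-:1]=[N+:2]=[CH:3]c1ccccc1`: a chain of three atoms in which C3 is doubly bonded to N2 and N2 doubly bonded to N1, with a formal positive charge on N2 and a formal negative charge on N1. C3 holds one hydrogen beside its phenyl ring. On the right stands acrylamide, `[CH2:4]=[CH:9]C(N)=O`: a carbon-carbon double bond between C9 and C4, where C4 is a methylene end and C9 bears one hydrogen and the carbonyl carbon of the amide group.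

Which atoms meet? The two ends of the chain, C3 and N1, each take one carbon of the alkene. C3 joins C9, the carbon with the amide group, and N1 joins C4, the methylene end.

Which bonds change as drawn? Two bonds form, C3-C9 and N1-C4. C3-N2 drops to a single bond, and C9-C4 drops to a single bond.

What is new in the product? A five-membered ring closes, with the two nitrogens side by side in it, joined by a double bond, and the formal charges are gone. The phenyl ring and the amide group now stand on neighbouring ring carbons, each of which is drawn with a defined configuration.

Counted from the separated molecules: electronic energies, gas phase, geometries from B3LYP-D3(BJ)/def2-SVP throughout. This step's barrier reads 7.1 kcal/mol at B3LYP-D3(BJ)/def2-SVP and 10.8 kcal/mol at ωB97M-V/def2-TZVP, a move by +3.7 kcal/mol. Of its class 633 steps are computed alike: for them that move has a median of +4.0 kcal/mol, and eight of ten lie between +3.2 kcal/mol and +5.8 kcal/mol: this step lies inside that span. Add the class's median to a barrier at B3LYP-D3(BJ)/def2-SVP: in eight of ten or more of these steps the sum lay within 1.8 kcal/mol of the barrier at ωB97M-V/def2-TZVP; on a next step of the class allow for as much. Held against this step: the sum, 11.1 kcal/mol, lies 0.3 kcal/mol from the barrier at ωB97M-V/def2-TZVP, 10.8 kcal/mol: inside the allowance.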